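Start with the drawing alone, as anyone in this room could: `CC(=O)c1ccc([CH2:6][S:4][S@@:3](C)=[O:2])cc1>>CC(=O)c1ccc([CH:6]=[S:4])cc1.C[S:3][OH:2]`. As drawn, from left to right, this step is a syn elimination of a thiosulfinate over five centres, giving a thiocarbonyl compound and a sulfenic acid. The forecaster pictured H6 passing from C6 to O2 in one cyclic event as S4-S3 gave way.

Read the labels with me. C6 hangs on the benzene ring and carries H6 and S4. S4 is joined to S3, and S3 carries a methyl group and O2. The ring also bears an acetyl group, para to C6. What has to happen? H6-C6 breaks, S4-S3 breaks and H6-O2 forms, while C6-S4 rises to a double bond and S3-O2 drops to a single bond. The reacting atoms H6, C6, S4, S3 and O2 form a ring of five atoms at the transition state.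

How high should the barrier be? The forecaster reasoned that the benzylic hydrogen and the conjugation of the new carbon-sulfur double bond with the ring should help. It reasoned that the para acetyl group should let the ring accept electron density. It expected the sulfinyl oxygen to act as a reasonably basic internal proton acceptor, and it expected the weak sulfur-sulfur bond to stretch easily. It also expected a cost from the high-energy thiocarbonyl product and from a somewhat bent hydrogen transfer. The forecaster judged that the barrier would come from the balance of that help and that cost.

And what should the saddle point look like? The forecaster expected H6 roughly midway between C6 and O2. It expected S4-S3 to be stretched already, since that soft bond should loosen before the hydrogen finishes its move. It concluded that a hydrogen transfer in mid-course and an extended weak bond would put the transition state in the middle of the path.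

Now you can turn to the calculation. The level is ωB97M-V/def2-TZVP//B3LYP-D3(BJ)/def2-SVP in the gas phase and the energies are given in free energy (harmonic, 1 atm), unless something else is named; a barrier is counted from the minimum at the reactant end of the path. Does the surrounding medium move the barrier? Going from the gas phase to the SMD (solvation model based on density) continuum model of acetonitrile at B3LYP-D3(BJ)/def2-SVP, in electronic energy, moves the barrier, counted from the reactant at its lowest located minimum, by 0.5 kcal/mol, which counts as about the same. Ask the same of a second medium: going from the gas phase to the SMD (solvation model based on density) continuum model of toluene at B3LYP-D3(BJ)/def2-SVP, in electronic energy, moves the barrier, counted from the reactant at its lowest located minimum, by 0.5 kcal/mol, which counts as about the same. How high is the climb, then, and what does the choice of method do to it? With the saddle point and the minima on both sides kept as optimised at B3LYP-D3(BJ)/def2-SVP, the barrier in free energy (harmonic, 1 atm) above the minimum at the reactant end of the path in the gas phase comes to 10.5 kcal/mol at B3LYP-D3(BJ)/def2-SVP, 15.6 kcal/mol at M06-2X/6-31G(d), 17.1 kcal/mol at PBE0-D3(BJ)/def2-TZVP, 13.8 kcal/mol at ωB97X-D/def2-SVP and 21.0 kcal/mol at ωB97M-V/def2-TZVP. The blind forecast of 27.0 kcal/mol for the barrier in free energy (harmonic, 1 atm) above the minimum at the reactant end of the path at ωB97M-V/def2-TZVP//B3LYP-D3(BJ)/def2-SVP in the gas phase was 6.0 kcal/mol too high. And the far end of the path? From the reactant to the two products you have a reaction energy in free energy (harmonic, 1 atm) between the minima at the two ends of the path at ωB97M-V/def2-TZVP//B3LYP-D3(BJ)/def2-SVP in the gas phase that comes to 12.2 kcal/mol.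

Let us go to the saddle point itself, which has a single imaginary frequency of 1293i cm-1. What moves in that mode? H6-O2 makes up 49% of the stretching of the three forming and breaking bonds in the imaginary mode, H6-C6 makes up 51% of the stretching of the three forming and breaking bonds in the imaginary mode and S4-S3 makes up 0% of the stretching of the three forming and breaking bonds in the imaginary mode. Now take the lengths, beginning on the carbon side, where you have H6-C6 at 1.10 Å at the reactant end of the path and H6-C6 at 1.36 Å at the transition state. On the oxygen side, with H6-O2 at 0.98 Å at the product end of the path as the end point, the optimised structure has H6-O2 at 1.24 Å at the transition state. The forecast of 1.30 Å for H6-O2 was 0.06 Å too long, which counts as a hit. Sulfur comes next: the chain starts with S4-S3 at 2.23 Å at the reactant end of the path, and the saddle point has S4-S3 at 2.54 Å at the transition state. The forecast of 2.70 Å for S4-S3 was 0.16 Å too long.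

How far has each bond come? By bond order is meant the Wiberg bond order in the IAO basis, by charge the IAO charge, at B3LYP-D3(BJ)/def2-SVP. The saddle point has a bond order of 0.44 for H6-O2 at the transition state, a bond order of 0.44 for H6-C6 and a bond order of 0.45 for S4-S3. The two remaining bonds of the ring stand at a bond order of 1.30 for C6-S4 and a bond order of 1.11 for S3-O2. As fractions of the whole change, H6-O2 stands at 52% of its change in bond order, H6-C6 stands at 54% of its change in bond order and S4-S3 stands at 47% of its change in bond order. Look at the hydrogen on its way across: at the transition state, H6-C6 and H6-O2 are about equally far along, and along the path H6-C6 and H6-O2 change together. For the whole path, along the path the bonds change in one stage. On average the three forming and breaking bonds stand at 51% of their change in bond order at the transition state. The blind forecast that the transition state would be central holds: the transition state is central.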